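Start with the groups on the reacting atoms. In the diene `Cl[C:9]1=[CH:6][CH:1]=[CH:4]C1` a chlorine sits on C9, while C6, C1 and C4 each carry a hydrogen; C9 and C4 are also joined through the ring's methylene group, which takes no part. In the alkene `COC(=O)[C:8](F)=[CH2:5]` the carbon C8 carries both a fluorine and a methyl ester group, and C5 is a plain methylene end.

Which bonds must change to reach `COC(=O)[C@@:8]1(F)[C@@H:4]2C[C@@:9](Cl)([CH:6]=[CH:1]2)[CH2:5]1`? Two bonds form: C9-C5 is a new bond, and C4-C8 is a new bond. C9-C6 drops to a single bond, C1-C4 drops to a single bond and C5-C8 drops to a single bond, whereas C6-C1 rises to a double bond. The chlorine-bearing carbon thus joins the methylene end, and the hydrogen-bearing end of the diene joins the carbon with fluorine and ester.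

What does the saddle point look like? The reacting atoms C9, C6, C1, C4, C8 and C5 form a ring of six atoms there, the approach is endo, and the diene is s-cis. This structure and the minima on both sides were optimised at B3LYP-D3(BJ)/def2-SVP in the gas phase; every other level named below is a single point on those structures.

How high is the barrier, and what number does each level attach to it? A convention comes before any answer: energies are given in electronic energy at B3LYP-D3(BJ)/def2-SVP in the gas phase, unless something else is named, and a barrier is counted from the separated molecules. At the geometry's own level the calculation finds a barrier of 8.5 kcal/mol in electronic energy above the separated molecules at B3LYP-D3(BJ)/def2-SVP in the gas phase.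

What do the other levels give? With the same basis set, one level yields a barrier of 6.3 kcal/mol in electronic energy above the separated molecules at PBE0-D3(BJ)/def2-SVP//B3LYP-D3(BJ)/def2-SVP in the gas phase. Another returns a barrier of 13.1 kcal/mol in electronic energy above the separated molecules at ωB97X-D/def2-SVP//B3LYP-D3(BJ)/def2-SVP in the gas phase. With the other basis set the result is a barrier of 17.7 kcal/mol in electronic energy above the separated molecules at ωB97X-D/def2-TZVP//B3LYP-D3(BJ)/def2-SVP in the gas phase. The remaining level has a barrier of 14.6 kcal/mol in electronic energy above the separated molecules at M06-2X/def2-TZVP//B3LYP-D3(BJ)/def2-SVP in the gas phase.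

What is the energy of the reaction itself? Computed at the geometry's own level, the step has a -29.4 kcal/mol reaction energy in electronic energy between the separate, relaxed molecules of the two sides at B3LYP-D3(BJ)/def2-SVP in the gas phase. The single points come next, with a -38.4 kcal/mol reaction energy in electronic energy between the separate, relaxed molecules of the two sides at PBE0-D3(BJ)/def2-SVP//B3LYP-D3(BJ)/def2-SVP in the gas phase. Then there is a -35.7 kcal/mol reaction energy in electronic energy between the separate, relaxed molecules of the two sides at ωB97X-D/def2-SVP//B3LYP-D3(BJ)/def2-SVP in the gas phase. After that stands a -29.4 kcal/mol reaction energy in electronic energy between the separate, relaxed molecules of the two sides at ωB97X-D/def2-TZVP//B3LYP-D3(BJ)/def2-SVP in the gas phase. The series closes with a -29.3 kcal/mol reaction energy in electronic energy between the separate, relaxed molecules of the two sides at M06-2X/def2-TZVP//B3LYP-D3(BJ)/def2-SVP in the gas phase.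

How does each barrier stand against that of the geometry's own level? Going from B3LYP-D3(BJ)/def2-SVP to PBE0-D3(BJ)/def2-SVP//B3LYP-D3(BJ)/def2-SVP, in electronic energy in the gas phase, lowers the barrier, counted from the separated molecules, by 2.3 kcal/mol. Going from B3LYP-D3(BJ)/def2-SVP to ωB97X-D/def2-SVP//B3LYP-D3(BJ)/def2-SVP, in electronic energy in the gas phase, raises the barrier, counted from the separated molecules, by 4.5 kcal/mol. Going from B3LYP-D3(BJ)/def2-SVP to ωB97X-D/def2-TZVP//B3LYP-D3(BJ)/def2-SVP, in electronic energy in the gas phase, raises the barrier, counted from the separated molecules, by 9.1 kcal/mol. Going from B3LYP-D3(BJ)/def2-SVP to M06-2X/def2-TZVP//B3LYP-D3(BJ)/def2-SVP, in electronic energy in the gas phase, raises the barrier, counted from the separated molecules, by 6.0 kcal/mol.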